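`C/[N:8]=[CH:9]/[C:1](C(F)F)=[CH:5]\[O:3][C:6](C)=O`

What is this step, and what becomes of its atoms from one side of the arrow to the other?

Start with the groups at the reacting atoms. N8 carries a methyl group and is joined by a double bond to C9, a carbon with one hydrogen. C6 is the carbonyl carbon of an acetyl group, bonded to O3. O3 is bonded to C5, and C5 is joined by a double bond to C1, which bears a difluoromethyl group and links C5 to C9. Here is the reaction as drawn: `C/[N:8]=[CH:9]/[C:1](C(F)F)=[CH:5]\[O:3][C:6](C)=O>>C[N:8](/[CH:9]=[C:1](/C(F)F)[CH:5]=[O:3])[C:6](C)=O`.

As drawn, from left to right, this step is a 1,5-shift of an acyl group from oxygen to nitrogen.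

The reactant is an open chain with an imine at the N8 end and an enol acetate at the O3 end. The product is also an open chain: N8 is now an amide nitrogen bearing the methyl group, the acetyl group and C9, and C5 with O3 is an aldehyde group. N8-C6 is the new bond on the product side, and O3-C6 is lost. C9-C1 rises to a double bond, and N8-C9 drops to a single bond. C5-O3 rises to a double bond, and C1-C5 drops to a single bond. Neither side carries a formal charge.

Reaction energies are differences between the reactant and the product, each at its lowest located minimum; the energies are electronic, in the gas phase; one set of geometries, optimised at B3LYP-D3(BJ)/def2-SVP, serves both levels. The reaction energy of this step is -5.9 kcal/mol at B3LYP/def2-SVP, -8.7 kcal/mol at B3LYP-D3(BJ)/def2-SVP; the shift is -2.8 kcal/mol. For this class (156 counted steps), the shift has its median at -2.9 kcal/mol; -5.6 kcal/mol to -1.0 kcal/mol holds eight of ten; among those counted, this step lies inside that span. For a further step of this class, take 2.9 kcal/mol off its reaction energy at B3LYP/def2-SVP to estimate the one at B3LYP-D3(BJ)/def2-SVP, with a margin of 2.7 kcal/mol (how far the span above reaches from its median); that margin is on the change of level alone. Applied to this step, the rule turns -5.9 kcal/mol into -8.8 kcal/mol (less 2.9 kcal/mol); the value computed at B3LYP-D3(BJ)/def2-SVP is -8.7 kcal/mol; 0.1 kcal/mol apart, inside the margin.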